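`CO[C:3]1=[CH:5][CH:6]=[CH:1][CH2:9][S:8](=O)(=O)[CH2:10]1>>CO[C:3](/[CH:5]=[CH:6]\[CH:1]=[CH2:9])=[CH2:10].O=[S:8]=O`

`O=[S:8]1(=O)[CH2:9][CH:1]=[CH:6][CH:5]=[C:3](c2ccc(Br)cc2)[CH2:10]1>>O=[S:8]=O.Brc1ccc([C:3](/[CH:5]=[CH:6]\[CH:1]=[CH2:9])=[CH2:10])cc1`

Taken from left to right as drawn, each of the two reactions is a cheletropic loss of sulfur dioxide from a 2,7-dihydrothiepine 1,1-dioxide to a hexa-1,3,5-triene whose middle double bond is cis along the chain.

Common to the methoxy member and the 4-bromophenyl member are the reacting atoms and the bonds that change among them. The left-hand side of each reaction is one molecule, a seven-membered ring with a single sulfur atom in it. In that ring, S8 bears two oxygen atoms and is bonded to the methylene carbons C9 and C10. The right-hand side of each reaction is two molecules: sulfur dioxide, which holds S8, and an open carbon chain running through C9, C1, C6, C5, C3 and C10, with C9 and C10 as its methylene ends. Two bonds break, C9-S8 and C10-S8. C9-C1, C6-C5 and C3-C10 each rise to a double bond, while C1-C6 and C5-C3 each drop to a single bond.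

The one group that is changed stands on C3. The methoxy member has a methoxy group there, bonded through its oxygen; the 4-bromophenyl member has a 4-bromophenyl group, bonded through a ring carbon. On the left-hand side, C3 is a ring atom, doubly bonded to C5 and singly bonded to C10. On the right-hand side, the group is still on C3, which is now singly bonded to C5 and doubly bonded to C10. On both sides, the group thus sits on an atom whose bonds change, and next to C10, which loses its bond to S8.

Only the medium changes; the reaction energies stay electronic and at B3LYP-D3(BJ)/def2-SVP; both reaction energies are defined alike: the difference between the separate, relaxed molecules of the two sides, with the left-hand side subtracted; reactants and products keep their gas-phase structures, and the solvent model is applied to these in a single-point calculation; lower means further towards the negative; at 1.0 kcal/mol or less apart, two reaction energies are too close to call. The reaction energies in the gas phase are 12.8 kcal/mol (the methoxy member) and 17.2 kcal/mol (the 4-bromophenyl member); the difference comes to 4.4 kcal/mol, and the lower value belongs to the methoxy member. The methoxy member has a reaction energy of 15.8 kcal/mol in a conductor-like polarizable continuum model of acetonitrile, the 4-bromophenyl member one of 19.8 kcal/mol; the difference comes to 4.0 kcal/mol, and the lower value belongs to the methoxy member. The difference, the 4-bromophenyl member's reaction energy less the methoxy member's, is what a formal exchange would cost or give: the 4-bromophenyl member's reaction forwards together with the methoxy member's backwards. As the medium changes, the methoxy member's reaction energy shifts by +3.0 kcal/mol, the 4-bromophenyl member's by +2.6 kcal/mol; the difference reads +4.4 kcal/mol in the gas phase and +4.0 kcal/mol in the conductor-like model of acetonitrile and so changes by 0.4 kcal/mol. For 128 counted pairs from 92 reactions of the class, a pair's difference changes by a median of 0.4 kcal/mol, against 3.0 kcal/mol for a reaction energy alone, both as sizes; in eight pairs out of ten the change is 0.7 kcal/mol or less; a lower member can be named in the gas phase in 82 pairs: in the conductor-like model of acetonitrile the same member is lower in 70, the other in none, and the call is too close in 12; this pair is one of the pairs counted for the class. Looking ahead to the next pair of this class, carry the difference in the gas phase over unchanged; eight times out of ten the difference in the conductor-like model of acetonitrile lies within 0.7 kcal/mol of that; in 70 of the 82 ranked pairs the lower member stays the same; for a single reaction energy the median shift is 3.0 kcal/mol: at least twice a difference's 0.4 kcal/mol; what is measured is the change of medium, not the error of the continuum model. The rule, applied to this pair, misses by 0.4 kcal/mol, within the 0.7 kcal/mol allowed; the methoxy member stays the lower member, in the gas phase and in the conductor-like model of acetonitrile.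

How often such an estimate holds was counted on some computed cases of the class; for further cases it may hold less often.

On the same geometries the more reliable ωB97M-V/def2-TZVP gives gas-phase reaction energies of +21.4 kcal/mol for the methoxy member and +23.4 kcal/mol for the 4-bromophenyl member.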